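`C[C:7]1=[C:9](F)[CH2:5][C:6](=O)[O:4][CH2:8]1>>C[C:7]([C:9](F)=[CH2:5])=[CH2:8].O=[C:6]=[O:4]`

`CC(C)(C)[C:9]1=[C:7](C)[CH2:8][O:4][C:6](=O)[CH2:5]1>>CC(C)(C)[C:9]([C:7](C)=[CH2:8])=[CH2:5].O=[C:6]=[O:4]`

Each of the two reactions drawn here, read from left to right, is a retro-hetero-Diels-Alder loss of carbon dioxide from a 3,6-dihydro-2-pyranone to a diene.

Same in both the fluoro member and the tert-butyl member: a six-membered ring of C7, C9, C5, C6, O4 and C8, with a double bond between C7 and C9, a methyl group on C7, and a carbonyl oxygen on C6, which is also bonded to the ring oxygen O4. C5 and C8 are the two ring methylene carbons. Two bonds break, C5-C6 and C8-O4, and no bond forms between atoms that were apart. Note the shifts: C5-C9 rises to a double bond, C7-C8 rises to a double bond, O4-C6 rises to a double bond, and C9-C7 drops to a single bond. The one group that changes stands on C9: a fluorine atom in the fluoro member, a tert-butyl group in the tert-butyl member. C9 keeps all its neighbours, so neither breaking bond touches it, but it is directly bonded to C5, which loses C6. C8 lies two bonds from C9, through C7. Products: carbon dioxide, made of C6, O4 and the carbonyl oxygen, and a diene with the chain C5, C9, C7, C8, methylene ends at C5 and C8, the methyl group on C7 and the changed group on C9.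

The kind of energy and the medium stay the same throughout: electronic energy, in the gas phase; a gap is called only where it is larger than 1.0 kcal/mol; no structure is optimised anew for either level: the geometries are those of B3LYP-D3(BJ)/def2-SVP; for either member a barrier is the height above the reactant at its lowest located minimum.

The fluoro member's barrier stands at 39.3 kcal/mol and the tert-butyl member's at 40.6 kcal/mol at B3LYP/def2-SVP; the gap is 1.3 kcal/mol, and the lower barrier is the fluoro member's.

At B3LYP-D3(BJ)/def2-SVP, the fluoro member has a barrier of 38.5 kcal/mol and the tert-butyl member one of 38.9 kcal/mol; with 0.4 kcal/mol between the two, the barriers are too close to call.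

Going from B3LYP/def2-SVP to B3LYP-D3(BJ)/def2-SVP, the barrier of the fluoro member moves by -0.8 kcal/mol, that of the tert-butyl member by -1.7 kcal/mol; the tert-butyl member's barrier less the fluoro member's makes a gap of +1.3 kcal/mol before the change and of +0.4 kcal/mol after, a move of 0.9 kcal/mol.

Among 387 counted pairs that 306 reactions of the class form, a barrier's move has a median size of 0.9 kcal/mol, a gap's move one of 0.4 kcal/mol, and eight of ten gaps move by no more than 1.0 kcal/mol; of the 253 pairs whose gap is called at B3LYP/def2-SVP, the order at B3LYP-D3(BJ)/def2-SVP is the same in 236, the reverse in none and too close to call in 17; this pair is among those counted.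

Where a further pair of the class comes in, the gap at B3LYP-D3(BJ)/def2-SVP is estimated as the gap at B3LYP/def2-SVP, plus or minus 1.0 kcal/mol in eight cases of ten; against a gap's 0.4 kcal/mol, a barrier's own median move is 0.9 kcal/mol: twice as much or more; these numbers are on the change of level alone, not on how true either level is.

Here the gap moves by 0.9 kcal/mol, which is within the allowance of 1.0 kcal/mol; and the order that is called at B3LYP/def2-SVP cannot be called at B3LYP-D3(BJ)/def2-SVP.

How often such an estimate holds was counted on some computed cases of the class; for further cases it may hold less often.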